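The forecaster thought first of an alkyl shift from carbon to oxygen on seeing `N[C:3](=[O:9])[CH2:5]CO>>N[C-:3]=[O+:9][CH2:5]CO`. Before going into that reasoning, here is what I can read off the drawing myself. The reactant `N[C:3](=[O:9])[CH2:5]CO` is a primary amide whose carbonyl carbon C3 carries a two-carbon chain with a hydroxyl group on the outer carbon. In the product `N[C-:3]=[O+:9][CH2:5]CO` the methylene carbon C5 sits on O9. C3-C5 breaks and O9-C5 forms. C3 is drawn with a negative formal charge in the product and O9 with a positive one. The three reacting atoms C3, O9 and C5 make a three-membered ring at the saddle point.

Now the forecast. The forecaster reasoned that the migrating carbon was a plain saturated methylene with nothing on it to support a bridging position. It thought the amide would be held down in energy by the lone pair of the amino group. The forecaster judged that the product would lie above the amide, and it expected the saddle point to sit above the product in turn. The forecaster concluded that the transition state would therefore be late. For the geometry it expected a tight triangle, with the carbon-carbon bond stretched beyond its usual length. The forecaster pictured the new carbon-oxygen bond as largely made, and it guessed that the breaking bond would be the longer of the two. The hydroxyl group was thought to be a spectator.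

Geometry comes next. The carbon-carbon bond to keep in view is C3-C5 measuring 1.54 Å in the reactant as the data set optimised it, and the new bond is O9-C5 measuring 1.45 Å in the product as the data set optimised it. The calculation gives O9-C5 at 1.80 Å and C3-C5 at 1.90 Å at the transition state. The mode belonging to this saddle point shows a single imaginary frequency of 730i cm-1.

For the electronic side a note on definitions: charges are IAO charges and bond orders are Wiberg bond orders in the IAO basis, at B3LYP-D3(BJ)/def2-SVP on the data set's geometries. The calculation gives a bond order of 0.47 for O9-C5 at the transition state and a bond order of 0.45 for C3-C5. The third edge of the triangle has a bond order of 1.38 for C3-O9. On how far each has come: O9-C5 has made 48% of its change in bond order, and C3-C5 has made 53% of its change in bond order. As a mean, on average the two forming and breaking bonds stand at 50% of their change in bond order, and the calculation gives a synchronicity of 0.95 at the transition state. The charge on the carbonyl carbon is 0.43 e on C3 in the reactant as the data set optimised it, set beside 0.11 e on C3 at the transition state.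

Energies now, with the convention noted for my later self: barriers are counted from the reactant as the data set optimised it; unless something else is named they are given in electronic energy with zero-point energy, in the gas phase, at B97-D3/def2-mSVP. The energies at B97-D3/def2-mSVP are those of the data set of Grambow, Pattanaik and Green; the set checked that the motion of the imaginary mode fits the bonds that change and reports no path followed down from the saddle point; bond orders, charges and any energy named at B3LYP-D3(BJ)/def2-SVP are ours, on the data set's geometries. The calculation gives a barrier of 100.6 kcal/mol in electronic energy with zero-point energy at B97-D3/def2-mSVP in the gas phase (above the reactant as the data set optimised it). Between the two sides it gives a reaction energy of 52.2 kcal/mol in electronic energy with zero-point energy at B97-D3/def2-mSVP in the gas phase (between the two sides as the data set optimised them). For the back reaction there is a 48.3 kcal/mol reverse barrier in electronic energy with zero-point energy at B97-D3/def2-mSVP in the gas phase (above the product as the data set optimised it).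

Verdicts, item by item. On the forming bond: the blind forecast of 1.88 Å for O9-C5 at the transition state came out 0.08 Å too long, which counts as a hit. On the breaking bond: the forecast of 1.98 Å for C3-C5 came out 0.08 Å too long, which counts as a hit. On where the saddle point stands: the blind forecast that the transition state would be late does not hold: the saddle point is central. On the height: the blind forecast of 78.0 kcal/mol for the barrier in electronic energy with zero-point energy at B97-D3/def2-mSVP in the gas phase (above the reactant as the data set optimised it) came out 22.6 kcal/mol too low.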